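Take the structures as drawn: `c1cc(c([c:4]c1N(CC)CC)OC[CH:9]=[CH2:1])/C=N/NC(=O)c1ccncc1>>C1Oc2c(ccc(N(CC)CC)[c:4]2[CH2:1][CH:9]1)/C=N/NC(=O)c1ccncc1`. C4 bears no hydrogen and sits between the ring carbon carrying the diethylamino group and the ring carbon carrying the allyloxy chain. C1 is the terminal methylene of that chain, and C9 is its inner alkene carbon. As drawn, the step is an attack of an aryl radical on an allyl group that closes a six-membered ring.

What has to change? The C1-C4 bond forms, and C1-C9 falls to a single bond. The drawn product carries its unpaired electron on C9, inside the new ring.

How hard should that be, judged from the structures alone? The forecaster reasoned that the aryl radical at C4 would be very reactive. It expected a strongly exothermic addition and an early transition state with a long forming bond. It thought the three-atom tether through oxygen would add a cost to the barrier. It argued that the same tether should pull the two carbons slightly closer than in an unconstrained addition.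

What has to be known next is how far apart the two carbons stand at the saddle point. The calculation shows C1-C4 at 2.25 Å in the transition structure, next to a C1-C4 distance of 1.51 Å in the path's last minimum. The blind forecast of 2.30 Å for C1-C4 at the saddle came out 0.05 Å too long.

Does the alkene bond stretch as well? Set side by side, the three structures show C1-C9 of length 1.32 Å at the start of the path, a C1-C9 distance of 1.35 Å in the transition structure and a C1-C9 distance of 1.48 Å at the product end.

What is the barrier, then? The energies and coordinates stem from OrbMol v2 (a neural network potential). Barriers count from the path's first minimum, in gas-phase electronic energy. The step has a 10.1 kcal/mol barrier. The blind forecast of 7.0 kcal/mol for the barrier lay 3.1 kcal/mol too low. A single initial conformer stands behind the barrier.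

Where does the step end? The two sides are separated by a -33.9 kcal/mol reaction energy, from the first minimum to the last. The potential approximates ωB97M-V in def2-TZVPD.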